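`CS(=O)(=O)/[CH:8]=[CH:6]/[CH:7]=[CH2:4].C[C:2](C(=O)C(F)(F)F)=[CH2:9]`

Ring first: at the saddle point the reacting atoms C8, C6, C7, C4, C9 and C2 form a ring of six, and the step as drawn is `CS(=O)(=O)/[CH:8]=[CH:6]/[CH:7]=[CH2:4].C[C:2](C(=O)C(F)(F)F)=[CH2:9]>>CS(=O)(=O)[C@H:8]1[CH:6]=[CH:7][CH2:4][CH2:9][C@:2]1(C)C(=O)C(F)(F)F`. As drawn, from left to right, this step is a Diels-Alder reaction. Reading the structures, C8 carries the methylsulfonyl group, while C2 carries a methyl group and the trifluoroacetyl group. Two bonds form, C4-C9 and C8-C2. C4-C7, C6-C8 and C9-C2 each drop to a single bond, and C7-C6 rises to a double bond. The transition state is exo, with trifluoroacetyl as the reference group, and s-cis.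

The saddle point and the minima on both sides were optimised at B3LYP-D3(BJ)/def2-SVP, and each further level here is a single point on those geometries. How high is the barrier at the geometry's own level? What do the other levels give for this one saddle point, and how far does each stand from the opening number?

For the energies, here the level is B3LYP-D3(BJ)/def2-SVP in the gas phase, energies are told in electronic energy and a barrier is measured from the separated molecules, save where something else is named. The calculation gives this step a barrier that comes to 6.9 kcal/mol in electronic energy above the separated molecules at B3LYP-D3(BJ)/def2-SVP in the gas phase. Beside it stands a reaction energy of -47.0 kcal/mol in electronic energy between the separate, relaxed molecules of the two sides at B3LYP-D3(BJ)/def2-SVP in the gas phase.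

Now the levels that keep the basis set of the geometry, one functional after another. The first single point has a barrier that comes to 21.5 kcal/mol in electronic energy above the separated molecules at B3LYP/def2-SVP//B3LYP-D3(BJ)/def2-SVP in the gas phase. For the two ends it has a reaction energy of -32.6 kcal/mol in electronic energy between the separate, relaxed molecules of the two sides at B3LYP/def2-SVP//B3LYP-D3(BJ)/def2-SVP in the gas phase. What is the shift? From B3LYP-D3(BJ)/def2-SVP to B3LYP/def2-SVP//B3LYP-D3(BJ)/def2-SVP the barrier, counted from the separated molecules, rises by 14.6 kcal/mol; both barriers are in electronic energy in the gas phase.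

The next single point yields a barrier that comes to 5.8 kcal/mol in electronic energy above the separated molecules at PBE0-D3(BJ)/def2-SVP//B3LYP-D3(BJ)/def2-SVP in the gas phase. With it comes a reaction energy of -56.4 kcal/mol in electronic energy between the separate, relaxed molecules of the two sides at PBE0-D3(BJ)/def2-SVP//B3LYP-D3(BJ)/def2-SVP in the gas phase. Note the shift here as well: from B3LYP-D3(BJ)/def2-SVP to PBE0-D3(BJ)/def2-SVP//B3LYP-D3(BJ)/def2-SVP the barrier, counted from the separated molecules, falls by 1.1 kcal/mol; both barriers are in electronic energy in the gas phase.

Then the two levels with other basis sets. One of them brings a barrier that comes to 12.6 kcal/mol in electronic energy above the separated molecules at M06-2X/6-311+G(d,p)//B3LYP-D3(BJ)/def2-SVP in the gas phase. Its companion figure for the whole step is a reaction energy of -46.4 kcal/mol in electronic energy between the separate, relaxed molecules of the two sides at M06-2X/6-311+G(d,p)//B3LYP-D3(BJ)/def2-SVP in the gas phase. For my notes, from B3LYP-D3(BJ)/def2-SVP to M06-2X/6-311+G(d,p)//B3LYP-D3(BJ)/def2-SVP the barrier, counted from the separated molecules, rises by 5.7 kcal/mol; both barriers are in electronic energy in the gas phase.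

The remaining level assigns the step a barrier that comes to 17.0 kcal/mol in electronic energy above the separated molecules at ωB97M-V/def2-TZVP//B3LYP-D3(BJ)/def2-SVP in the gas phase. For the two ends, the calculation has a reaction energy of -44.0 kcal/mol in electronic energy between the separate, relaxed molecules of the two sides at ωB97M-V/def2-TZVP//B3LYP-D3(BJ)/def2-SVP in the gas phase. And the shift for this last entry: from B3LYP-D3(BJ)/def2-SVP to ωB97M-V/def2-TZVP//B3LYP-D3(BJ)/def2-SVP the barrier, counted from the separated molecules, rises by 10.1 kcal/mol; both barriers are in electronic energy in the gas phase.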